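Notes on this step start with the groups next to the metal: `[CoH:6]<-1(<-[CH:4](CN2C(=N/C(C2=O)=C\c2ccccn2)SC)=[CH2:3]1)(<-[C-:1]#[O+])(<-[P:5](c1ccccc1)(C)C)<-[C-]#[O+]>>[Co:6](<-[C-:1]#[O+])(<-[P:5](C)(c1ccccc1)C)(<-[C-]#[O+])[CH2:3][CH2:4]CN1C(=O)/C(=C/c2ncccc2)N=C1SC`. The ligands of Co6 at the start include dimethylphenylphosphine and two carbon monoxide ligands. H6 and the alkene C3-C4 sit on Co6 as well, and C4 carries the arm ending in an imidazolone ring with a methylthio group and a pyridylmethylidene group. Arrows in the drawing mark atoms through which ligands lend electrons to the metal, and neighbouring carbons with arrows are held side-on as one unit. The step is a hydride shift from cobalt to the inner carbon of a bound alkene. C4-H6 forms while Co6-H6 and Co6-C4 turn into an agostic contact. Energies and structures stem from OrbMol v2 (a neural network potential); OrbMol v2 aims to copy ωB97M-V/def2-TZVPD, and a small network trained at this level on similar steps corrected geometries and energies alike. All three points were computed with paired spins, as a singlet.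

The forecaster saw the structures, the type of step, the method and a remark on the start, and no number. It counted a full electron shell on cobalt at the start and reasoned that insertion left an unsaturated alkyl, so electron count alone gained the step little. It judged that the carbonyls, as strong back-acceptors, left H6 fairly acidic and weakly bound and the alkene loosely held, which argued for a low barrier. It reasoned that the alkene first had to turn into the plane of the metal-hydrogen bond, and it counted that cost inside the barrier. It expected the phosphine beside H6, the stronger donor, to hold the alkene more firmly through back-donation, and its phenyl and methyl groups to crowd the turning alkene. It also judged that the heterocyclic arm on C4 sat near the path of the hydrogen and added a mild penalty, through its bulk and its withdrawing nitrogen-bearing methylene. Overall, the forecaster expected a tight cyclic saddle point, early to middling and agostic in character, with H6 still held near cobalt and its new bond to C4 far from finished.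

On to the calculation, energy first. Gas-phase electronic energy is meant, measured from the starting minimum. The path passes through a saddle point 9.8 kcal/mol above the start. The path started from a single initial conformer. The guess for the barrier, 12.0 kcal/mol, lay 2.2 kcal/mol too high. And the two ends of the step? End minus start is -0.1 kcal/mol, too little to call one the lower. Margin note for later: electronic energies hold no zero-point energy, while a hydrogen moves in this step.

Now the geometry, starting with the alkene. At the start the alkene lies across the line from Co6 to H6, and at the saddle point it is still partly turned. And where does the phosphine go? On Co6, P5 starts beside H6, and at the end it still stands beside H6. How far along is the new bond? At the transition state C4-H6 is 1.65 Å, after the step 1.16 Å. On C4-H6 in the transition state the forecaster named 1.70 Å, which is 0.05 Å too long. How does cobalt let go of H6? Co6-H6 is 1.47 Å before the step, 1.49 Å in the transition state and 1.78 Å after the step. The guess for Co6-H6 in the transition structure, 1.52 Å, came out 0.03 Å too long. What happens between cobalt and C4? At the saddle point Co6-C4 reads 2.10 Å; it is 2.04 Å before the step and 2.24 Å after the step. And the carbon that stays on the metal? Co6-C3 is 2.05 Å at the transition state and 1.95 Å after the step. What does the alkene bond itself do? C4-C3 runs from 1.40 Å before the step to 1.41 Å in the transition state and to 1.50 Å after the step. What about the ligands that stay on the metal? Co6-P5 is 2.22 Å at the saddle point, against 2.16 Å before the step and 2.20 Å after the step, and Co6-C1 is 1.81 Å before the step, 1.77 Å at the saddle point and 1.76 Å after the step. Where does the hydrogen end up? At the end H6 and C4 are held by Co6 in an agostic contact, which the drawing leaves out. Last notes for the file. One arrangement of the ligands was computed. No other reactive group of the molecule was tested.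

The drawing fixed which carbon ends on cobalt, and the calculation did not choose it.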